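Start with the groups that sit on the ring atoms, in the reaction as drawn: `C[N:1]1[C:6](=O)[CH2:2][C@H:7]1c1c(F)c(F)c(F)c(F)c1F>>C[N:1]=[C:6]=O.Fc1c(F)c(F)c([CH:7]=[CH2:2])c(F)c1F`. As drawn, from left to right, this step is a [2+2] cycloreversion of a beta-lactam to an alkene and an isocyanate.

The molecule on the left, `C[N:1]1[C:6](=O)[CH2:2][C@H:7]1c1c(F)c(F)c(F)c(F)c1F`, has a four-membered ring made of N1, C6, C2 and C7. N1 is the ring nitrogen, and it carries a methyl group. Its neighbour C6 is the carbonyl carbon, with the oxygen outside the ring, so N1-C6 is the amide bond of the lactam. C2 is a plain methylene, with two hydrogens, bonded to C6 and to C7. C7 is bonded to C2 and to N1, and it carries one hydrogen and a pentafluorophenyl group. It is also the one stereocentre drawn. That aromatic ring has six carbons: one is bonded to C7, and each of the other five bears a fluorine, so both carbons next to the point of attachment carry fluorine.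

Two ring bonds break, C2-C6 and C7-N1, and these two share no atom. C2-C6 joins the methylene to the carbonyl carbon, and C7-N1 joins the carbon bearing the aromatic ring to the nitrogen. The other two ring bonds remain, and each rises to a double bond. N1-C6 rises to a double bond in the isocyanate `C[N:1]=[C:6]=O`, where C6 now bears two double bonds, one to N1 and one to its oxygen. C2-C7 rises to a double bond in the alkene `[CH2:2]=[CH:7]c1c(F)c(F)c(F)c(F)c1F`, where C2 is now a terminal methylene and C7 is no longer a stereocentre.

In this class one molecule passes through the saddle point; level, geometries and harmonic frequencies: B3LYP-D3(BJ)/def2-SVP; an ideal gas, 298.15 K, 1 atm; barriers count from the reactant at its lowest located minimum. From electronic to Gibbs free energy a barrier adds three changes: zero-point energy, thermal enthalpy, and entropy times minus the temperature. This reaction's barrier: 52.1 kcal/mol in electronic energy, 49.2 kcal/mol in free energy; the correction is -2.9 kcal/mol. One molecule keeps its translation and nearly all its rotation: the entropy term alone comes to -0.5 kcal/mol. 43 reactions counted for the class: a median correction of -3.8 kcal/mol, four in five between -4.8 kcal/mol and -2.3 kcal/mol; here it lies inside that range. Taking 3.8 kcal/mol off the electronic barrier of each of these reactions gave the one in free energy to within 1.5 kcal/mol in at least four cases in five: the margin to keep. What the median correction gives here, 48.3 kcal/mol, misses the computed 49.2 kcal/mol by 0.9 kcal/mol: inside the margin.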